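`N#C[C:4]#[N+:3][O-:2].CCN(C)[C:5]#[N:9]`

C4-N9 and O2-C5 are the two bonds to be made in `N#C[C:4]#[N+:3][O-:2].CCN(C)[C:5]#[N:9]>>CCN(C)[c:5]1[o:2][n:3][c:4](C#N)[n:9]1`. As drawn, no bond breaks. One partner, `N#C[C:4]#[N+:3][O-:2]`, offers C4 and O2 at the two ends of its chain C4, N3, O2. The other, `CCN(C)[C:5]#[N:9]`, offers the triple bond N9-C5. C4 closes onto N9, O2 closes onto C5, and the product has a ring of five atoms: O2, N3, C4, N9 and C5.

What differs between the two reactions? The ethyl group of `CCN(C)[C:5]#[N:9]` gives way to a phenyl group in `CN([C:5]#[N:9])c1ccccc1`. This group stands on the nitrogen outside the new ring, and that nitrogen is joined to C5, an atom that gains a bond. The group itself is bonded to no reacting atom. Does a change in this position reach the barrier? Does it reach the new bond at C5, or the one at the other end of the ring?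

The barrier comes first. The setting, unless another is named: electronic energy, ωB97M-V/def2-TZVP//B3LYP-D3(BJ)/def2-SVP, the gas phase, with a barrier measured from the separated molecules. In the calculation, from the ethyl member to the phenyl member the barrier in electronic energy above the separated molecules at ωB97M-V/def2-TZVP//B3LYP-D3(BJ)/def2-SVP in the gas phase goes up by 1.5 kcal/mol, from 12.3 kcal/mol to 13.8 kcal/mol.

Now the transition states. The changed group stands one atom from C5. The bond to ask about next is O2-C5. O2-C5 at the transition state of the ethyl member, 2.58 Å, is longer than that bond at the transition state of the phenyl member, 2.52 Å.

What of C4-N9, and of the progress of the two new bonds? Bond orders are Wiberg bond orders in the IAO basis, at B3LYP-D3(BJ)/def2-SVP. The two members are about the same in the C4-N9 distance and the mean share of their change in bond order that the two forming bonds have made, all at the transition state.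

Where on the path do the two saddle points lie? The transition state is early in both members.

How evenly do the two new bonds change? The synchronicity at the transition state of the ethyl member, 0.54, is smaller than that at the transition state of the phenyl member, 0.61.

Where does the step end? Both reactions close the same ring, with the cyano group on C4 and the substituted nitrogen on C5. The calculation finds that the reaction energy in electronic energy between the separate, relaxed molecules of the two sides at ωB97M-V/def2-TZVP//B3LYP-D3(BJ)/def2-SVP in the gas phase for the ethyl member, -70.1 kcal/mol, is lower than that for the phenyl member, -66.0 kcal/mol.

How do the two barriers stand at the level of the geometries themselves? As computed, the barrier in electronic energy above the separated molecules at B3LYP-D3(BJ)/def2-SVP in the gas phase for the ethyl member, 9.5 kcal/mol, is lower than that for the phenyl member, 11.0 kcal/mol.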